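How high is the barrier when the hydride on a cobalt centre moves onto the alkene held beside it? The step is drawn here: `[CoH:5]<-1(<-[C-]#[O+])(<-[C-]#[O+])(<-[CH:1](Cn2ncc3c(nc(Cc4ccccc4)n3c2=O)C)=[CH2:2]1)<-[P:4](c1ccccc1)(C)C>>[Co:5](<-[C-]#[O+])(<-[P:4](C)(c1ccccc1)C)(<-[C-]#[O+])[C@@H:1](Cn1ncc2c(nc(n2c1=O)Cc1ccccc1)C)[CH3:2]`. The step is an insertion of an alkene into a cobalt-hydrogen bond that gives the branched alkyl. On the drawing, C1-C2 is held side-on by Co5, H5 sits on the metal, and C1 bears a methylene arm that ends in a fused nitrogen heterocycle with a benzyl group. After the step, C2 has become a methyl group, and C1 carries Co5, that arm and a hydrogen. Both geometries and energies were computed with OrbMol v2, a neural network potential; OrbMol v2 was fitted to ωB97M-V/def2-TZVPD, and a small network taught at this level on similar steps corrected energies and geometries alike. At the start Co5 holds dimethylphenylphosphine and two carbon monoxide ligands. C2-H5 forms, and Co5-H5 and Co5-C2 pass into an agostic contact.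

The forecaster had the drawing, the kind of step, the method and a note on the starting form, and no number. The forecaster read the start as a cobalt hydride with H5 and P4 on the axis and the alkene and carbonyl ligands around the waist, and it judged that the alkene had to turn out of that waist until it lay in one plane with Co5-H5, at some cost in back-donation from the metal. It also reasoned that H5 had to bend off the axis towards C2, and it expected this motion to be folded into the single climb instead of forming a separate hurdle. The forecaster judged that the strongly accepting carbonyl ligands left the hydride less electron-rich, while the phosphine opposite H5, the stronger donor, loosened that hydride and helped the migration. It expected an unsaturated alkyl, probably supported by an agostic contact from the new methyl group, and it therefore placed the step near thermoneutral or mildly uphill. Delivery to the terminal C2 put cobalt on the substituted C1, where, as it reasoned, the heterocyclic arm added modest crowding beside the phosphine while its electron-withdrawing nitrogen slightly favoured the attachment. Recalling that hydride migrations on cobalt and its neighbours run easily, the forecaster settled on a moderate barrier. It pictured a saddle point fairly early to central, with H5 still held by cobalt, Co5-H5 stretched only slightly, and C2-H5 long, a contact shared among the metal, the hydrogen and the carbon.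

The measure is gas-phase electronic energy, from the first minimum. The path crosses a saddle point 9.9 kcal/mol above the start. A single initial conformer lies behind the barrier. For the barrier the guess was 12.0 kcal/mol, 2.1 kcal/mol too high. The end lies at 0.7 kcal/mol against the start, which counts as level. The electronic energies include no zero-point energy, while a hydrogen moves in this step. All three points were calculated with paired spins, as a singlet. At the start the alkene lies across the line from Co5 to H5, and at the transition state it is still partly turned. On Co5, P4 starts opposite H5, and at the end it stands beside H5.

The lengths around the moving hydrogen come next. C2-H5 is 1.64 Å at the transition state and 1.16 Å after the step. For C2-H5 in the transition structure the forecast stood at 1.70 Å, 0.06 Å too long. Co5-H5 runs from 1.46 Å through 1.49 Å in the transition state to 1.76 Å. For Co5-H5 in the transition structure the guess came to 1.52 Å, 0.03 Å too long. Co5-C2 is 2.10 Å at the saddle point, against 2.06 Å before the step and 2.21 Å after the step. The former alkene carbons and the angles at the saddle point complete the picture. C1-C2 is 1.40 Å before the step, 1.40 Å at the saddle and 1.50 Å after the step. Co5-C1 is 2.05 Å at the transition state and 1.95 Å after the step. The angle C1-Co5-H5 is 88° in the transition state, and at the saddle point the angle Co5-H5-C2 comes to 84°. The drawing leaves it out, but at the end H5 and C2 are still held by Co5, an agostic contact. One arrangement of the ligands was computed. No other reactive group of the molecule was tested. Just this one step of the cycle was calculated. The drawing fixed which carbon ends on cobalt, and the calculation did not choose it.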